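`C/[N+:7]([CH2-:9])=[CH:4]\C#N.FC(F)(F)[C:2]#[CH:3]>>C[N:7]1[CH2:9][CH:3]=[C:2](C(F)(F)F)[C@@H:4]1C#N`

`C/[N+:7]([CH2-:9])=[CH:4]\C#N.CCO[C:2]#[CH:3]>>CCO[C:2]1=[CH:3][CH2:9][N:7](C)[C@H:4]1C#N`

One class holds both reactions shown: taken from left to right as drawn, either one is a 1,3-dipolar cycloaddition of an azomethine ylide to an alkyne.

The one change between the two drawings is the group on C2: the trifluoromethyl member carries a trifluoromethyl group there, the ethoxy member an ethoxy group, bound to C2 through its oxygen. On the left-hand side of each reaction stand two molecules. One is the same azomethine ylide in both members: N7 bears a methyl group and the formal positive charge, C9 is a methylene end with the formal negative charge, and C4 carries a hydrogen and a cyano group. The other is a terminal alkyne, with a hydrogen on C3 and the varied group on C2. The right-hand side of each reaction is one neutral molecule with a five-membered ring. That ring runs N7, C9, C3, C2, C4 and back to N7. Two bonds form in both members: C4-C2 and C9-C3 are new. The triple bond C2-C3 is a double bond on the right-hand side, and the carbon-nitrogen double bond of the ylide is a single bond there. The varied group sits directly on C2 on both sides: at the left on an alkyne carbon, at the right on a ring carbon that holds the new bond to C4 and the double bond to C3.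

Two reaction energies within 1.0 kcal/mol of each other are too close to call; otherwise the more negative one is named as the lower; the same structures, optimised at B3LYP-D3(BJ)/def2-SVP, are used for both kinds of energy, and the harmonic frequencies come from that level; neither the level nor the medium changes: each number is a reaction energy at B3LYP-D3(BJ)/def2-SVP in the gas phase; right-hand side less left-hand side, taken between the separate, relaxed molecules of the two sides: that is either member's reaction energy; zero-point correction means adding, for each molecule, the energy that its harmonic vibrations keep at absolute zero. The trifluoromethyl member's reaction energy in electronic energy amounts to -79.6 kcal/mol, the ethoxy member's to -82.2 kcal/mol; the ethoxy member's reaction energy is the lower of the two, by 2.6 kcal/mol. In the zero-point-corrected energy, -74.9 kcal/mol is computed as the reaction energy of the trifluoromethyl member, -77.4 kcal/mol as that of the ethoxy member; the two differ by 2.5 kcal/mol, with the ethoxy member the lower. The difference, the ethoxy member's reaction energy less the trifluoromethyl member's, is itself a reaction energy: that of a formal exchange, the ethoxy member's reaction run forwards and the trifluoromethyl member's run backwards. As the kind of energy changes, the trifluoromethyl member's reaction energy shifts by +4.7 kcal/mol, the ethoxy member's by +4.8 kcal/mol; the difference between the two changes by 0.1 kcal/mol, from -2.6 kcal/mol to -2.5 kcal/mol. For 876 counted pairs from 582 reactions of the class, the median sizes are 4.7 kcal/mol for the shift of a reaction energy and 0.3 kcal/mol for the change of a difference; in eight pairs out of ten the change stays at 0.7 kcal/mol or less; for the 763 pairs that can be ranked in electronic energy, the ranking in the zero-point-corrected energy is the same in 748, reversed in none and too close to call in 15; this pair is one of the pairs counted for the class. Given a further pair from this class, carry the difference in electronic energy over unchanged; eight times out of ten the difference in the zero-point-corrected energy lies within 0.7 kcal/mol of that; the lower member stays the lower in 748 of 763 pairs that can be ranked; single reaction energies are shifted at least twice as much, 4.7 kcal/mol against 0.3 kcal/mol in the median; the counts compare one setting with the other and give no verdict on the harmonic treatment. This pair's own difference changes by 0.1 kcal/mol between the two settings, within the rule's 0.7 kcal/mol; in electronic energy as in the zero-point-corrected energy, the lower reaction energy belongs to the ethoxy member.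

How often such an estimate holds was counted on some computed cases of the class; for further cases it may hold less often.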